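`CS(=O)(=O)[C:1]([CH:7]=[CH2:5])=[CH2:6].N#C/[CH:9]=[CH:2]/Cl`

Six atoms make up the ring in which the bonds change: C5, C7, C1, C6, C9 and C2, and then back to C5. The transition state with this ring is the exo one. Four of these atoms come from the diene `CS(=O)(=O)[C:1]([CH:7]=[CH2:5])=[CH2:6]` and two from the alkene `N#C/[CH:9]=[CH:2]/Cl`.

On the diene, C5 and C6 are the two methylene ends. C1 is the inner carbon that carries the methylsulfonyl group, attached through sulfur, and C6 is its methylene neighbour. C7 is the other inner carbon, with one hydrogen, and C5 is its methylene neighbour. On the alkene, C9 carries the cyano group and C2 carries the chlorine. Each of these two carbons also has one hydrogen, and the two groups stand trans across the double bond as drawn.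

Two bonds form and none breaks. C5-C2 forms, joining a methylene end of the diene to the carbon with the chlorine. C6-C9 forms, joining the methylene end next to the sulfonyl carbon to the carbon with the cyano group. Inside the diene, C7-C1 rises to a double bond, while C5-C7 and C1-C6 each drop to a single bond. In the alkene, C2-C9 drops to a single bond.

The product `CS(=O)(=O)[C:1]1=[CH:7][CH2:5][C@H:2](Cl)[C@@H:9](C#N)[CH2:6]1` is a cyclohexene, a six-membered carbon ring with one double bond. The methylsulfonyl group stays on C1, which is now a ring alkene carbon with C7 as its double-bond partner. The chlorine stays on C2 and the cyano group on C9, two neighbouring ring carbons, each a stereocentre as drawn. C5 now links C7 to C2, and C6 links C1 to C9. The cyano carbon C9 therefore stands one methylene away from C1, and C2 stands across the ring from C1.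

This reaction's class has a card, which rests on 50 reactions of our own computing; each is, as drawn, a Diels-Alder reaction, and has a path that joins its two ends; all of them are computed here along the path that puts the dienophile's carbonyl, cyano or nitro group exo (away from the diene's inner carbons) and places the carbon that bears it 1,3 to the diene's substituted carbon on the new ring, and pair a 2-substituted open-chain diene with an (E)-1,2-disubstituted alkene. At ωB97M-V/def2-TZVP//B3LYP-D3(BJ)/def2-SVP in the gas phase, all energies are electronic; a barrier counts from the separated molecules. Eight of ten barriers of the card lie between 16.4 kcal/mol and 24.2 kcal/mol; the median is 19.4 kcal/mol. The card's test on itself: each member is left out in turn and given the median of the others; the mean absolute error is 2.6 kcal/mol, and 54% of the estimates lie within two kcal/mol. Made without this reaction, the estimate is 19.4 kcal/mol. The calculation gives a barrier of 17.6 kcal/mol. This barrier lies inside the span in which eight of ten of the card's barriers lie. At 1.8 kcal/mol too high, the estimate's miss is smaller than the card's mean error of 2.6 kcal/mol. At the saddle point, C5-C2: between 2.07 Å and 2.18 Å in eight of ten of the card's reactions, 2.13 Å by the card's estimate, 2.23 Å in the calculation; C6-C9: between 2.26 Å and 2.47 Å in eight of ten of the card's reactions, 2.38 Å by the card's estimate, 2.27 Å in the calculation. By how far its bonds have changed, this is an early transition state.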